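`C[N:5]=[C:8]=Nc1c(F)c(F)c(F)c(F)c1F.[O:4]=[CH:1][OH:2]>>C[NH:5]/[C:8](=N/c1c(F)c(F)c(F)c(F)c1F)[O:4][CH:1]=[O:2]`

`COC(=O)c1ccc(N=[C:8]=[N:5]C)cc1.[O:4]=[CH:1][OH:2]>>COC(=O)c1ccc(/N=[C:8](/[NH:5]C)[O:4][CH:1]=[O:2])cc1`

The two reactions shown share their class: either one, taken from left to right as drawn, is an addition of a carboxylic acid to a carbodiimide over a ring of six, giving the O-acylisourea.

Both reactions share the same acid and the same reacting atoms. On the left-hand side of each stand two separate molecules. One is formic acid, with O4 and O2 on C1 and the hydrogen H2 on O2. The other is a carbodiimide, whose central carbon C8 is doubly bonded to N5, which carries a methyl group, and to a second nitrogen, which carries an aryl ring. On the right-hand side of each stands one molecule, in which the two parts are joined through O4. Two bonds are new there: C8-O4 forms, and N5-H2 forms. One bond is gone: O2-H2 breaks. Among the bonds present on both sides, N5-C8 drops to a single bond, O4-C1 drops to a single bond, and C1-O2 rises to a double bond.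

The one group changed between the members is the aryl ring on the second nitrogen. The pentafluorophenyl member has fluorine on all five free ring carbons; the 4-(methoxycarbonyl)phenyl member has the ester group on the ring carbon opposite the nitrogen. That nitrogen bears no label. The ring is bonded to it on both sides of each reaction, which places the ring one atom away from C8 and further off from N5 and O4.

The reaction energies compared are electronic ones, for the gas phase; lower means further towards the negative; at 1.0 kcal/mol or less apart, two reaction energies are too close to call; the four numbers rest on the structures optimised at B3LYP-D3(BJ)/def2-SVP; a reaction energy is, for both members, the difference between the separate, relaxed molecules of the two sides, left-hand side subtracted from right-hand side.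

At B3LYP-D3(BJ)/def2-SVP the reaction energy of the pentafluorophenyl member is -22.3 kcal/mol and that of the 4-(methoxycarbonyl)phenyl member -20.7 kcal/mol: a difference of 1.6 kcal/mol, and the pentafluorophenyl member lies lower.

The pentafluorophenyl member has a reaction energy of -16.6 kcal/mol at B3LYP-D3(BJ)/def2-TZVP, the 4-(methoxycarbonyl)phenyl member one of -14.4 kcal/mol, so that the pentafluorophenyl member lies 2.2 kcal/mol lower.

The difference, the 4-(methoxycarbonyl)phenyl member's reaction energy less the pentafluorophenyl member's, is itself a reaction energy: that of a formal exchange, the 4-(methoxycarbonyl)phenyl member's reaction run forwards and the pentafluorophenyl member's run backwards.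

As the level changes, the pentafluorophenyl member's reaction energy shifts by +5.7 kcal/mol, the 4-(methoxycarbonyl)phenyl member's by +6.3 kcal/mol: the difference goes from +1.6 kcal/mol to +2.2 kcal/mol, a change of 0.6 kcal/mol.

Within the class (38 counted pairs from 38 reactions), a reaction energy shifts by 6.3 kcal/mol in the median, a difference by 0.2 kcal/mol (sizes only); eight in ten differences change by 0.5 kcal/mol at most; a lower member can be named at B3LYP-D3(BJ)/def2-SVP in 11 pairs: at B3LYP-D3(BJ)/def2-TZVP the same member is lower in 8, the other in none, and the call is too close in 3; this pair was itself counted for the class.

If a pair is a new one of this class, carry the difference at B3LYP-D3(BJ)/def2-SVP over unchanged; eight times out of ten the difference at B3LYP-D3(BJ)/def2-TZVP lies within 0.5 kcal/mol of that; the lower member stays the lower in 8 of 11 pairs that can be ranked; a difference changes by 0.2 kcal/mol in the median, a reaction energy on its own shifts by 6.3 kcal/mol: at least twice as much; agreement between the two settings is counted; the accuracy of either level is a separate matter.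

Held against that rule, this pair's difference changes by 0.6 kcal/mol, outside the rule's 0.5 kcal/mol; and the pentafluorophenyl member keeps the lower reaction energy from B3LYP-D3(BJ)/def2-SVP to B3LYP-D3(BJ)/def2-TZVP.

How often such an estimate holds was counted on some computed cases of the class; for further cases it may hold less often.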